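The forecaster thought the two sides of `CC[C:8](=[O:1])/[CH:2]=[C:7](/C)[O:3][C:5](=O)C1CC1>>CC/[C:8]([O:1][C:5](=O)C1CC1)=[CH:2]/[C:7](C)=[O:3]` almost identical at first sight. Read from the labels, the left side carries the cyclopropanecarbonyl group on O3, with C5 as its carbonyl carbon. O3 sits on C7, which also bears a methyl group, and C7 is double-bonded to C2. C2 is joined to C8, which holds the ketone oxygen O1 and an ethyl group. On the right side the same acyl group stands on O1, and O3 is the ketone oxygen on C7. The ethyl group stays on C8 and the methyl group stays on C7, so the two sides differ in which of these groups sits beside the ester oxygen. The chain O1, C8, C2, C7, O3 links the two oxygens through three carbons, and C5 moves from one end of this chain to the other. C5 keeps its own carbonyl oxygen on both sides, and the cyclopropane ring stays untouched. O1-C5 forms and O3-C5 breaks. C8-C2 and C7-O3 each rise to a double bond, while O1-C8 and C2-C7 each drop to a single bond.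

As drawn, from left to right, this step is a 1,5-shift of an acyl group between the two oxygens of an enol ester of a 1,3-dicarbonyl compound.

The forecaster reasoned that the ketone oxygen O1 would attack the acyl carbon C5 and that O3-C5 would break in the same motion. The forecaster judged the ketone oxygen a poor nucleophile. It thought the acyl carbon C5 stabilised by its own carbonyl conjugation and by the cyclopropyl group. The forecaster concluded that only the favourable geometry of the cyclic arrangement should lower the barrier. The forecaster argued that two electronically near-identical sides should give a central transition state. Both carbon-oxygen bonds to C5 were expected to be nearly equal in length at that point. Each should be stretched well beyond a normal ester bond. The forecaster reasoned that the ethyl-bearing side would make the forming bond O1-C5 marginally longer than the breaking bond O3-C5.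

Between the two sides the calculation locates a saddle point with a single imaginary frequency of 366i cm-1. What follows is enthalpy at ωB97M-V/def2-TZVP on geometries from B3LYP-D3(BJ)/def2-SVP in the gas phase wherever nothing else is named, with each barrier counted from the reactant at its lowest located minimum. How high is the climb from the reactant to that saddle point? With the saddle point and the minima on both sides kept as optimised at B3LYP-D3(BJ)/def2-SVP, the barrier in enthalpy above the reactant at its lowest located minimum in the gas phase comes to 13.3 kcal/mol at B3LYP-D3(BJ)/def2-SVP, 13.1 kcal/mol at B3LYP-D3(BJ)/def2-TZVP, 12.4 kcal/mol at PBE0-D3(BJ)/def2-TZVP, 15.2 kcal/mol at ωB97X-D/def2-TZVP and 14.6 kcal/mol at ωB97M-V/def2-TZVP. The blind forecast of 29.0 kcal/mol for the barrier in enthalpy above the reactant at its lowest located minimum at ωB97M-V/def2-TZVP//B3LYP-D3(BJ)/def2-SVP in the gas phase came out 14.4 kcal/mol too high. The surrounding medium comes next: going from the gas phase to the SMD (solvation model based on density) continuum model of acetonitrile at B3LYP-D3(BJ)/def2-SVP, in electronic energy, moves the barrier, counted from the reactant at its lowest located minimum, by 0.1 kcal/mol, which counts as about the same. For the other solvent, going from the gas phase to the SMD (solvation model based on density) continuum model of toluene at B3LYP-D3(BJ)/def2-SVP, in electronic energy, moves the barrier, counted from the reactant at its lowest located minimum, by 0.1 kcal/mol, which counts as about the same. Comparing the two sides of the step, the calculation arrives at a reaction energy in enthalpy between the separate, relaxed molecules of the two sides at ωB97M-V/def2-TZVP//B3LYP-D3(BJ)/def2-SVP in the gas phase that comes to 0.5 kcal/mol.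

How far have the changing bonds come at the saddle point? Bond orders are Wiberg bond orders in the IAO basis and charges are IAO charges, at B3LYP-D3(BJ)/def2-SVP. The two bonds at the acyl carbon show a bond order of 0.49 for O1-C5 at the transition state and a bond order of 0.49 for O3-C5. The bonds of the chain that end as double bonds carry a bond order of 1.36 for C8-C2 and a bond order of 1.40 for C7-O3. Those that end as single bonds carry a bond order of 1.39 for O1-C8 and a bond order of 1.35 for C2-C7. The two forming and breaking bonds have made 50% of their change in bond order on average. Turning to the position of the saddle point, the blind forecast that the transition state would be central holds: the saddle point is central. O3-C5 and O1-C5 are about equally far along at the transition state. Along the path the bonds change in one stage, and along the path O3-C5 and O1-C5 change together. As for the vibration at the saddle point, O1-C5 makes up 50% of the stretching of the two forming and breaking bonds in the imaginary mode, and O3-C5 makes up 50% of the stretching of the two forming and breaking bonds in the imaginary mode.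

Where does the charge sit? The acyl carbon appears as C5 with a charge of 0.53 e at the reactant end of the path and C5 with a charge of 0.54 e at the transition state. The oxygen that receives the acyl group appears as O1 with a charge of -0.43 e at the reactant end of the path and O1 with a charge of -0.38 e at the transition state. The oxygen that releases it appears as O3 with a charge of -0.32 e at the reactant end of the path and O3 with a charge of -0.38 e at the transition state.

What lengths do the two bonds at C5 reach? The breaking bond has O3-C5 measuring 1.38 Å at the reactant end of the path and O3-C5 measuring 1.72 Å at the transition state. The forecast of 1.94 Å for O3-C5 came out 0.22 Å too long. The forming bond has O1-C5 measuring 1.38 Å at the product end of the path and O1-C5 measuring 1.72 Å at the transition state. The forecast of 1.97 Å for O1-C5 came out 0.25 Å too long.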